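Notes on the phenyl tetrazole with the ester arm. Starting from the drawn structure, `COC(=O)C[c:8]1[n:7][n:9][n:6](-c2ccccc2)[n:4]1`: C8 carries a methylene group, and that methylene carries a methyl ester, which puts the ester carbonyl carbon one atom away from the ring. N6 carries a phenyl ring directly. N4, N7 and N9 have no substituent.

The ring is five-membered, with one carbon and four nitrogens. Going round it: C8, N7, N9, N6, N4, and back to C8. The phenyl-bearing N6 therefore stands between N9 and N4, and the bare N4 is the ring neighbour of both substituted atoms, C8 and N6. N7 and N9 make up the other stretch of the ring between those two atoms.

The whole change as drawn is `COC(=O)C[c:8]1[n:7][n:9][n:6](-c2ccccc2)[n:4]1>>COC(=O)C[C:8]#[N+:4][N-:6]c1ccccc1.[N:7]#[N:9]`. One molecule goes in and two come out. C8-N7 and N6-N9 break, which cuts the N7 and N9 pair out of the ring, and that pair leaves as dinitrogen, `[N:7]#[N:9]`, with N9-N7 drawn as a triple bond.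

What stays behind is an open chain, `COC(=O)C[C:8]#[N+:4][N-:6]c1ccccc1`. C8 is joined to N4 and N4 to N6, with C8-N4 drawn as a triple bond. The drawn formal charges sit on this chain: plus on N4, minus on N6.

Now for where the groups end up. The methylene and its ester stay on C8, which is now the carbon end of the chain. The phenyl ring stays on N6, the nitrogen end. Of the four ring nitrogens, two leave and two stay, and the phenyl ring is the one ring left in the product.

For this reaction's class there is a card, counted over 39 reactions that we computed ourselves; as drawn, each is a loss of dinitrogen from a 2,5-disubstituted tetrazole to a nitrile imine, and each has a path that joins its two ends; all of them have an acceptor group, an alkyl group or a substituted alkyl group as their varied group; this reaction, of which the same holds, is not among them. Energies are electronic energies at ωB97M-V/def2-TZVP//B3LYP-D3(BJ)/def2-SVP in the gas phase; a barrier counts from the minimum at the reactant end of the path. On the card the middle eight tenths of the barriers run from 45.7 kcal/mol to 52.9 kcal/mol, around a median of 51.5 kcal/mol: that median is the estimate for this reaction. Tried on its own members, each left out in turn, the median of the others misses the calculated barrier by 2.3 kcal/mol on the mean; 79% of these estimates lie within two kcal/mol. This reaction's calculated barrier is 47.5 kcal/mol. This barrier lies inside the span in which eight of ten of the card's barriers lie. At 4.0 kcal/mol too high, the estimate's miss is larger than the card's mean error of 2.3 kcal/mol. At the saddle point, for C8-N7 eight of ten of the card's reactions have 1.78 Å to 1.83 Å; their median, the estimate, is 1.81 Å, and the calculation gives 1.78 Å, 0.03 Å from it; for N6-N9 eight of ten of the card's reactions have 2.13 Å to 2.26 Å; their median, the estimate, is 2.16 Å, and the calculation gives 2.22 Å, 0.06 Å from it. The saddle point is late, judged by how far the bond changes have come.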